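On seeing the two structures, the forecaster pictured an enamine adding to an aldehyde in one move, with a hydrogen handed across inside the same step. What exactly do you have on the desk? Partner A is `C/[CH:1]=[C:3](/C)[NH2:2]`, which bears C1, N2, C3 and H2, and partner B is `[O:5]=[CH:8]CO`, which bears O5 and C8. Read the drawings with me. C1 carries a methyl group and a hydrogen, C3 carries a methyl group and the nitrogen, and N2 carries two hydrogens, one of them H2. C8 is the aldehyde carbon, with O5 doubly bonded to it and a hydroxymethyl group beside it. Now compare the two sides of the reaction. C8-C1 forms and O5-H2 forms, while N2-H2 breaks. C1-C3 drops to a single bond, C3-N2 rises to a double bond and C8-O5 drops to a single bond. At the transition state the reacting atoms C1, C3, N2, H2, O5 and C8 form a ring of six atoms.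

Now put yourself in the forecaster's place, with nothing but these drawings. How hard should the new carbon-carbon bond be to make? The forecaster reasoned that the nitrogen lone pair would push density onto C1. It concluded that the bond to C8 would be comparatively easy to form. It expected the two methyl groups to keep the double bond reasonably electron rich. And the aldehyde side? The forecaster thought the hydroxymethyl group would withdraw a little through induction and that C8 would be more electrophilic for it. It also judged that the hydrogen on an unsubstituted nitrogen would transfer readily. From all this the forecaster expected a barrier somewhat lower than that of a simple aldehyde without the polar group.

Then the geometry. Where should H2 sit at the top of the climb? The forecaster expected N2-H2 to be stretched past its resting length, and it expected H2 to be short of a finished bond to O5. With the new carbon-carbon bond partly made and the hydrogen in mid-transfer, the transition state should be central.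

Now the calculation takes over. What follows is electronic energy at ωB97M-V/def2-TZVP on geometries from B3LYP-D3(BJ)/def2-SVP in the gas phase wherever nothing else is named, with each barrier counted from the complex of the two partners. How high is the step? One figure to start from is a 19.7 kcal/mol barrier in electronic energy above the separated molecules at B3LYP-D3(BJ)/def2-SVP in the gas phase. The barrier that concerns us is a 27.5 kcal/mol barrier in electronic energy above the complex of the two partners at ωB97M-V/def2-TZVP//B3LYP-D3(BJ)/def2-SVP in the gas phase. The blind forecast of 18.0 kcal/mol for the barrier in electronic energy above the complex of the two partners at ωB97M-V/def2-TZVP//B3LYP-D3(BJ)/def2-SVP in the gas phase lies 9.5 kcal/mol under the calculated value.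

Where does that energy go? Look at what reaching the transition state costs each partner: the electronic distortion energy of partner A at B3LYP-D3(BJ)/def2-SVP in the gas phase, 40.5 kcal/mol, is larger than that of partner B, 22.8 kcal/mol. Facing those costs stands an electronic interaction energy of -43.5 kcal/mol between the two distorted partners at the transition state at B3LYP-D3(BJ)/def2-SVP in the gas phase. And the far end of the path? There you find a reaction energy in electronic energy between the minima at the two ends of the path at ωB97M-V/def2-TZVP//B3LYP-D3(BJ)/def2-SVP in the gas phase that comes to -13.5 kcal/mol.

Next, the electrons. Which way do they go? Look at the frontier orbitals, where the calculation has the HOMO of partner A at -5.2 eV at B3LYP-D3(BJ)/def2-SVP and the LUMO of partner B at -1.1 eV at B3LYP-D3(BJ)/def2-SVP. The gap from the HOMO of partner B to the LUMO of partner A at B3LYP-D3(BJ)/def2-SVP, 8.2 eV, is larger than the gap from the HOMO of partner A to the LUMO of partner B at B3LYP-D3(BJ)/def2-SVP, 4.1 eV. A word on terms before any charge: the bond orders are of Wiberg's kind, in the IAO basis and the charges are IAO charges, at B3LYP-D3(BJ)/def2-SVP. With that settled, partner A has given up 0.24 e of charge at the transition state, and partner B has taken up 0.24 e of charge at the transition state.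

Now follow H2. On the nitrogen side you begin with N2-H2 measuring 1.02 Å at the reactant end of the path and arrive at N2-H2 measuring 1.25 Å at the transition state. The forecast of 1.20 Å for N2-H2 is 0.05 Å shorter than the calculated value and counts as a hit. On the oxygen side the path ends with O5-H2 measuring 0.97 Å at the product end of the path, and the transition state has O5-H2 measuring 1.27 Å at the transition state. The forecast of 1.35 Å for O5-H2 is 0.08 Å longer than the calculated value and counts as a hit. The new carbon-carbon bond goes from C8-C1 measuring 2.07 Å to C8-C1 measuring 1.55 Å at the product end of the path.

How far has each bond come? The three bonds that form and break have a bond order of 0.47 for C8-C1 at the transition state, a bond order of 0.40 for O5-H2 and a bond order of 0.47 for N2-H2. The three bonds that change order have a bond order of 1.34 for C1-C3, a bond order of 1.39 for C3-N2 and a bond order of 1.35 for C8-O5. Put as progress, C8-C1 stands at 49% of its change in bond order, O5-H2 stands at 47% of its change in bond order and N2-H2 stands at 49% of its change in bond order. The three forming and breaking bonds have made 48% of their change in bond order on average. N2-H2 and O5-H2 are about equally far along at the transition state. Along the path the bonds change in one stage. That leaves the look of the transition state. The blind forecast that the transition state would be central holds: the transition state is central.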